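`CC(=O)[CH:8]=[N+:7]=[N-:9].C[CH:5]=[S:1]`

Look first at what hangs on the reacting atoms. C8 carries an acetyl group and one hydrogen, and it is tied to N7, the middle nitrogen of the diazo unit, with N9 at the outer end of that chain. N7 bears the formal plus charge and N9 the formal minus charge. On the other partner, C5 carries a methyl group and one hydrogen and is double-bonded to S1. The reaction as drawn is `CC(=O)[CH:8]=[N+:7]=[N-:9].C[CH:5]=[S:1]>>CC(=O)[C@H:8]1[N:7]=[N:9][C@@H:5](C)[S:1]1`. The step drawn here, read from left to right, is a 1,3-dipolar cycloaddition of a diazo compound to a thiocarbonyl group.

Reading the two sides against each other, two bonds form: C8-S1 and N9-C5. The carbon with the acetyl group ends up bonded to sulfur, and the carbon with the methyl group ends up bonded to the outer nitrogen. In the drawn product, C8, N7, N9, C5 and S1 make up a ring of five atoms, with the acetyl group still on C8 and the methyl group still on C5. C8-N7 drops to a single bond, and so does S1-C5. The drawing of the product carries no formal charges, and its two nitrogens are joined by a double bond.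

For anyone planning this reaction, what is open is how the two new bonds are made and what that costs. What follows is electronic energy at B3LYP-D3(BJ)/def2-SVP in the gas phase wherever nothing else is named, with each barrier counted from the complex of the two partners. The bond orders are of Wiberg's kind, in the IAO basis.

The pairs of atoms to watch are C8 with S1 and N9 with C5. At 3% of the stretch of the path in which the bonds change the electronic energy at B3LYP-D3(BJ)/def2-SVP in the gas phase is 3.9 kcal/mol above the complex of the two partners, with C8-S1 at 2.88 Å (bond order 0.06), N9-C5 at 2.69 Å (0.06).

Where on the way does the transition state lie? The transition state comes at 50% of the stretch of the path in which the bonds change.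

And how high does it stand? The calculation gives a barrier of 12.1 kcal/mol in electronic energy above the complex of the two partners at B3LYP-D3(BJ)/def2-SVP in the gas phase. Beside it stands a barrier of 14.2 kcal/mol in electronic energy above the complex of the two partners at ωB97M-V/def2-TZVP//B3LYP-D3(BJ)/def2-SVP in the gas phase.

How far have the bond changes come there? Judged by how far the bond changes have come at the transition state, 37% on average (under 40% early, over 60% late), the transition state is early; the per cent of the stretch says where it lies on the way, which is another measure.

Which of the two new bonds, N9-C5 or C8-S1, has come further at that point? At the transition state, N9-C5 and C8-S1 are about equally far along.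

Do these two bonds change one after the other, or as a pair, along the whole path? Along the path N9-C5 and C8-S1 change together. Along the path the bonds change in one stage.

Where does each of them reach the middle of its change? C8-S1 reaches half of its change at 60% of the stretch of the path in which the bonds change, and N9-C5 reaches half of its change at 58% of that stretch.

Now the same two pairs, C8 with S1 and N9 with C5, on the other side of the barrier. At 97% of the stretch of the path in which the bonds change the electronic energy at B3LYP-D3(BJ)/def2-SVP in the gas phase is 11.3 kcal/mol below the complex of the two partners, with C8-S1 at 1.99 Å (bond order 0.87), N9-C5 at 1.55 Å (0.94). At 97% of that stretch the path is not yet at its end: the energy there lies 3.9 kcal/mol above the minimum at the product end of the path. The calculation puts the whole step at a reaction energy of -15.2 kcal/mol in electronic energy between the minima at the two ends of the path at B3LYP-D3(BJ)/def2-SVP in the gas phase.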